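The question is how high the barrier of the step `F/[CH:3]=[CH:2]/[C:9](c1ccccc1)=[CH:6]\[CH3:4]>>F[CH2:3]/[CH:2]=[C:9](/c1ccccc1)[CH:6]=[CH2:4]` lies and what its transition state looks like.

The forecaster thought of one concerted pericyclic event, with the hydrogen delivered across a conjugated diene and the electrons reorganised all at once. As drawn, the reactant carries a chain of five carbons. C4 is a methyl carbon bonded to C6, C6 is double bonded to C9, C9 is single bonded to C2, and C2 is double bonded to C3. The phenyl group sits on C9 and the fluorine on C3. In the step, H4-C4 breaks and H4-C3 forms. C4-C6 rises to a double bond, C9-C2 rises to a double bond, C6-C9 drops to a single bond and C2-C3 drops to a single bond. In the product, C3 is a saturated carbon bearing the fluorine, and C4 is a methylene end. As drawn, from left to right, this step is a [1,5]-sigmatropic hydrogen shift.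

The forecaster reasoned that neither charge separation nor radical character would be needed. It judged that the barrier should be of the size typical for hydrogen shifts in simple pentadienes. The substituents were thought to modulate this picture and to leave it standing. The forecaster expected the stabilising effect of the phenyl group on C9 to stay nearly constant along the path, since the hybridisation at that carbon would stay the same. It reasoned that fluorine should be somewhat more comfortable on a saturated carbon than on an alkene carbon, and that this would modestly favour the product and slightly lower the barrier. Losing the internal trisubstituted alkene for a terminal methylene should cost a little. The forecaster concluded that these effects would roughly cancel, and that the transition state should sit near the middle. The hydrogen should then stand roughly midway between C4 and C3. The forecaster expected H4-C4 to be slightly shorter than H4-C3, because the fluorine on C3 would make the hydrogen land a little later there.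

The moving hydrogen is the place to begin. The reactant has H4-C4 measuring 1.10 Å at the reactant end of the path. The optimised transition state has H4-C4 measuring 1.42 Å at the transition state. The forecast of 1.42 Å for H4-C4 came out exactly right, which counts as a hit. Across the hydrogen, the same structure has H4-C3 measuring 1.43 Å. The forecast of 1.45 Å for H4-C3 came out 0.02 Å too long, which counts as a hit. H4-C3 at the transition state, 1.43 Å, and H4-C4, 1.42 Å, are about the same. The product then has H4-C3 measuring 1.10 Å at the product end of the path.

How far have the bonds come? The bond orders are of Wiberg's kind, in the IAO basis and the charges are IAO charges, at B3LYP-D3(BJ)/def2-SVP. The transition state holds a bond order of 0.46 for H4-C4 at the transition state and a bond order of 0.45 for H4-C3. Along the carbon chain it holds a bond order of 1.39 for C4-C6 and a bond order of 1.42 for C9-C2. Beside these stand a bond order of 1.40 for C6-C9 and a bond order of 1.34 for C2-C3. H4-C4 stands at 52% of its change in bond order, and H4-C3 stands at 48% of its change in bond order. At the transition state, H4-C4 and H4-C3 are about equally far along. The two forming and breaking bonds have made 50% of their change in bond order on average at the transition state. The blind forecast that the transition state would be central holds: this is a central transition state. The path runs in one stage.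

Now the energies of the step. Unless the sentence names something else, read every energy as electronic energy at ωB97X-D/def2-TZVP on geometries from B3LYP-D3(BJ)/def2-SVP in the gas phase and every barrier as measured from the reactant at its lowest located minimum. The step comes with a reaction energy of 4.0 kcal/mol at ωB97X-D/def2-TZVP//B3LYP-D3(BJ)/def2-SVP in the gas phase, in electronic energy, between the reactant and the product, each at its lowest located minimum. Next, the continuum media. The barrier, counted from the reactant at its lowest located minimum, falls by 1.3 kcal/mol on the way from the gas phase into the SMD (solvation model based on density) continuum model of acetonitrile, at B3LYP-D3(BJ)/def2-SVP, in electronic energy. The barrier, counted from the reactant at its lowest located minimum, moves by 0.7 kcal/mol on the way from the gas phase into the SMD (solvation model based on density) continuum model of toluene, at B3LYP-D3(BJ)/def2-SVP, in electronic energy: the two values count as about the same. Last comes the climb itself. Keeping the structures of the saddle point and of the minima on both sides as B3LYP-D3(BJ)/def2-SVP gave them, the barrier in electronic energy above the reactant at its lowest located minimum in the gas phase is 35.2 kcal/mol at B3LYP-D3(BJ)/def2-SVP, 39.0 kcal/mol at M06-2X/6-31G(d), 38.4 kcal/mol at M06-2X/def2-TZVP, 37.6 kcal/mol at ωB97X-D/def2-SVP and 38.1 kcal/mol at ωB97X-D/def2-TZVP. The blind forecast of 36.0 kcal/mol for the barrier in electronic energy above the reactant at its lowest located minimum at ωB97X-D/def2-TZVP//B3LYP-D3(BJ)/def2-SVP in the gas phase came out 2.1 kcal/mol too low.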